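`N#CC[N:8]=[N+:9]=[N-:4].COC(=O)[C:2]1=[CH:7]C(=O)C=CC1=O`

The ring in which the bonds change holds five atoms at the saddle point, N8, N9, N4, C7 and C2, and they come from these two molecules: `N#CC[N:8]=[N+:9]=[N-:4].COC(=O)[C:2]1=[CH:7]C(=O)C=CC1=O>>COC(=O)[C@:2]12C(=O)C=CC(=O)[C@H:7]1[N:4]=[N:9][N:8]2CC#N`. The step drawn here, read from left to right, is a 1,3-dipolar cycloaddition of an azide to an alkene.

What can be read off the drawing? N8 is the azide nitrogen that carries the methylene with the cyano group, N4 is the terminal nitrogen, and N9 stands between them. C2 carries the ester group, C7 carries one hydrogen, and the double bond C2-C7 lies in a six-membered ring with two ketone carbonyl groups. Two bonds form, N8-C2 and N4-C7. C2-C7 drops to a single bond, and so does N8-N9. The saddle point is s-trans: the oxygen of the exocyclic carbonyl group on C2 stands on the side of its bond to C2 away from the double bond C2-C7. It was optimised, with the minima on both sides, at B3LYP-D3(BJ)/def2-SVP, and every other level here is a single point on those structures.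

Two things remain open. How high is the barrier of this step? How far does that number differ from level to level?

Any energy needs its convention stated: here the level is B3LYP-D3(BJ)/def2-SVP in the gas phase, energies are told in electronic energy and a barrier is measured from the separated molecules, save where something else is named. Take the shifts before the barriers. The basis set stays in the first case: going from B3LYP-D3(BJ)/def2-SVP to B3LYP/def2-SVP//B3LYP-D3(BJ)/def2-SVP, in electronic energy in the gas phase, raises the barrier, counted from the separated molecules, by 11.0 kcal/mol. The second level has another basis set as well: going from B3LYP-D3(BJ)/def2-SVP to M06-2X/6-31G(d)//B3LYP-D3(BJ)/def2-SVP, in electronic energy in the gas phase, raises the barrier, counted from the separated molecules, by 3.2 kcal/mol.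

What, then, are the barriers themselves? The calculation starts from a 7.2 kcal/mol barrier at B3LYP-D3(BJ)/def2-SVP in the gas phase, in electronic energy, above the separated molecules. The first single point has an 18.2 kcal/mol barrier at B3LYP/def2-SVP//B3LYP-D3(BJ)/def2-SVP in the gas phase, in electronic energy, above the separated molecules. The second has a 10.4 kcal/mol barrier at M06-2X/6-31G(d)//B3LYP-D3(BJ)/def2-SVP in the gas phase, in electronic energy, above the separated molecules.

And what of the two ends of the step, product against reactants? In the same order of levels, the optimised structures have a -24.2 kcal/mol reaction energy at B3LYP-D3(BJ)/def2-SVP in the gas phase, in electronic energy, between the separate, relaxed molecules of the two sides. Next comes a -13.8 kcal/mol reaction energy at B3LYP/def2-SVP//B3LYP-D3(BJ)/def2-SVP in the gas phase, in electronic energy, between the separate, relaxed molecules of the two sides. The remaining entry is a -29.5 kcal/mol reaction energy at M06-2X/6-31G(d)//B3LYP-D3(BJ)/def2-SVP in the gas phase, in electronic energy, between the separate, relaxed molecules of the two sides.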